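`CO[C:3]([C:7](C)=[CH2:1])=[CH2:6].[CH2:4]=[O:8]>>CO[C:3]1=[C:7](C)[CH2:1][CH2:4][O:8][CH2:6]1`

`COC(=O)[C:3]([C:7](C)=[CH2:1])=[CH2:6].[CH2:4]=[O:8]>>COC(=O)[C:3]1=[C:7](C)[CH2:1][CH2:4][O:8][CH2:6]1`

Each of the two reactions drawn here, read from left to right, is a hetero-Diels-Alder reaction of a diene with a heterodienophile.

One swap separates the two: the methoxy member has a methoxy group on C3, joined through its oxygen, and the methoxycarbonyl member has a methoxycarbonyl group on that same atom, an ester group joined through its carbonyl carbon. Everything else is shared. The diene in each member is a chain of four carbons running C1, C7, C3, C6, with C1-C7 and C3-C6 drawn as double bonds and a methyl group on C7. The partner in both is formaldehyde, its carbon C4 double-bonded to its oxygen O8. Two new bonds form: C1-C4 and C6-O8. Nothing breaks outright. C1-C7, C3-C6 and C4-O8 each drop to a single bond, and C7-C3 rises to a double bond. Now the position of the swap: C3 takes part in neither new bond. It is an inner carbon of the diene, directly next to C6, the end that bonds to O8. Each product is a six-membered ring holding one oxygen atom. Going round it: O8, C4, C1, C7, C3, C6, then back to O8. The ring double bond is C7-C3, with the methyl group on C7 and the member's own group on C3.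

Which barrier is the lower is said only for gaps over 1.0 kcal/mol; all barriers here are electronic energies from one level, B3LYP-D3(BJ)/def2-SVP; one set of geometries, from the gas phase, serves both media; the two barriers have one kind of zero: the separated molecules.

The methoxy member comes to a barrier of 19.3 kcal/mol in the gas phase, the methoxycarbonyl member to one of 12.3 kcal/mol: the methoxycarbonyl member has the lower one, by 7.0 kcal/mol.

The barriers in a conductor-like polarizable continuum model of toluene are 19.2 kcal/mol for the methoxy member and 12.7 kcal/mol for the methoxycarbonyl member; the gap is 6.5 kcal/mol, and the lower barrier is the methoxycarbonyl member's.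

The methoxy member's barrier moves by -0.1 kcal/mol from the gas phase to the conductor-like model of toluene, the methoxycarbonyl member's by +0.4 kcal/mol; with its sign, as the methoxycarbonyl member's barrier less the methoxy member's, the gap reads -7.0 kcal/mol and then -6.5 kcal/mol: a move of 0.5 kcal/mol.

For the 507 pairs counted in this class, which 515 reactions make up, the median size of a barrier's move is 0.5 kcal/mol, that of a gap's move 0.3 kcal/mol; 0.7 kcal/mol or less holds for eight of ten gaps; 355 of the pairs have a gap that is called in the gas phase: in the conductor-like model of toluene the order is kept in 337 of these, turned round in none and too close to call in 18; the count holds this pair too.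

If a further pair of this class is in question, carry the gap over from the gas phase to the conductor-like model of toluene unchanged and allow 0.7 kcal/mol, which covers eight cases of ten; a single barrier moves further, though by less than twice as much: 0.5 kcal/mol in the median against 0.3 kcal/mol; how true the continuum model is lies outside these numbers.

The gap of this pair moves by 0.5 kcal/mol, which lies within the 0.7 kcal/mol of eight in ten; the pair's order holds: the methoxycarbonyl member has the lower barrier in the gas phase and in the conductor-like model of toluene.

How often such an estimate holds was counted on some computed cases of the class; for further cases it may hold less often.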